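The bonds to be made in `C[C:1]#[N+:8][O-:2].O=[N+]([O-])/[CH:6]=[CH:4]/C1CC1>>C[C:1]1=[N:8][O:2][C@@H:4](C2CC2)[C@@H:6]1[N+](=O)[O-]` are C1-C6 and O2-C4. No bond breaks as drawn: C1-N8 drops to a double bond and C6-C4 drops to a single bond, while N8-O2 is drawn as a single line on both sides of the arrow. One partner is the nitrile oxide `C[C:1]#[N+:8][O-:2]`, a chain with a methyl group on C1, a triple bond from C1 to N8, and O2 at the other end. N8 carries a formal positive charge and O2 a formal negative one. The other partner is the nitroalkene `O=[N+]([O-])/[CH:6]=[CH:4]/C1CC1`. C6 bears the nitro group, C4 bears the cyclopropyl ring, each of these two carbons bears one hydrogen, and the double bond between them is drawn trans.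

Each end of the chain takes one alkene carbon, and the labels fix the pairing: C1 bonds to C6, the carbon with the nitro group, and O2 bonds to C4, the carbon with the cyclopropyl ring. Atom by atom, C1 starts with two neighbours, the methyl carbon and N8, and ends with three, C6 being the new one. O2 starts with N8 as its one neighbour and ends with two, C4 being the new one. Both new bonds belong to the same step, and at the transition state the reacting atoms form a ring of five atoms.

The product `C[C:1]1=[N:8][O:2][C@@H:4](C2CC2)[C@@H:6]1[N+](=O)[O-]` is an isoxazoline. Its five-membered ring runs from C1 through N8, O2, C4 and C6 back to C1. N8 and O2 are formally neutral there. The nitro group stands on C6, next to C1, and the cyclopropyl ring stands on C4, next to O2; neither group takes part in the bond changes. C4 and C6 are stereocentres in the product as drawn.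

Energies are electronic, at B3LYP-D3(BJ)/def2-SVP; the barrier is counted from the complex of the two partners; each number in a solvent rests on single points at the gas-phase geometries and is set against the gas phase; 0.5 kcal/mol or less counts as about the same. The calculation gives a barrier of 17.7 kcal/mol in the gas phase. For acetonitrile, the conductor-like model lowers the barrier by 0.9 kcal/mol; SMD lowers it by 0.6 kcal/mol. For toluene, the conductor-like model lowers the barrier by 0.5 kcal/mol; SMD raises it by 0.3 kcal/mol: both count as about the same as in the gas phase. Between the two solvents in the conductor-like model the barrier differs by 0.4 kcal/mol, which counts as about the same. Charges are IAO charges. The labelled atoms are C1, N8 and O2 of the nitrile oxide and C4 and C6 of the alkene; at them C1-C6 and O2-C4 form, C1-N8 drops to a double bond and C6-C4 drops to a single bond. The labelled atoms bear 0.15 e less charge, whatever its sign, at the transition state than at the reactant end of the path. In every 100 steps computed alike whose labelled atoms bear over 0.10 e less charge, signs aside, at the transition state, acetonitrile in the conductor-like model lowers the barrier in 31, raises it in 33 and leaves it about the same in 36: this step belongs to the 31 with the lower barrier; in SMD acetonitrile lowers this step's barrier.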